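Student: How high is the barrier for this ring closure, and what does its transition state look like?

Let us begin with what the forecaster could see, and what not. It had the drawn structures, the list of bonds that change, and the level and medium of the calculation; it had no energy, no length and no bond order. The reaction is `C1CC1[C:3]([CH:5]=[CH2:9])=[CH2:2].N#C/[CH:7]=[CH:1]/Cl>>N#C[C@H:7]1[CH2:9][CH:5]=[C:3](C2CC2)[CH2:2][C@@H:1]1Cl`, and partner A is `[CH2:9]=[CH:5][C:3](=[CH2:2])C1CC1`, which bears C2, C3, C5 and C9, and partner B is `N#C/[CH:7]=[CH:1]/Cl`, which bears C1 and C7. Read off the drawing, C9-C7 forms and C2-C1 forms, so a six-membered ring closes. C9-C5 drops to a single bond, C3-C2 drops to a single bond, C7-C1 drops to a single bond, and C5-C3 rises to a double bond. A cyclopropyl group stands on C3, a cyano group on C7 and a chlorine on C1.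

From these groups the forecaster reasoned toward the two lengths. It thought of the cyclopropyl group as a mild donor that would enlarge the orbital lobe on the neighbouring end, C2. The forecaster pictured the cyano group as pulling density out of the double bond, so that the largest accepting lobe should lie on C1. The forecaster concluded that the pair of large lobes would bond at the closer distance, and that the bond to the cyano-bearing carbon should still be long. For the barrier, the forecaster argued that donor and acceptor would make the climb easier than in an unsubstituted pairing, while it thought that substituents on both alkene carbons would add some cost again. With the two bonds at unequal distances, the forecaster judged that the saddle point should be central.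

Now to the optimised structure. The reacting atoms form a ring of six atoms, in the endo arrangement, and the path has a single stage. The geometry of the saddle point has C9-C7 measuring 2.39 Å at the transition state. On that distance, the forecast of 2.40 Å for C9-C7 came out 0.01 Å too long, which counts as a hit. The other new bond appears with C2-C1 measuring 2.14 Å. The forecast of 2.15 Å for C2-C1 came out 0.01 Å too long, which counts as a hit.

The next question is how high the saddle point lies. A word on conventions comes here: unless something else is named, an energy here is an electronic energy at ωB97M-V/def2-TZVP on geometries from B3LYP-D3(BJ)/def2-SVP in the gas phase, and a barrier is counted from the separated molecules. The same structures were evaluated with several functionals, and one of them yields a 17.5 kcal/mol barrier in electronic energy above the separated molecules at M06-2X/def2-TZVP//B3LYP-D3(BJ)/def2-SVP in the gas phase. The reference method of this answer puts the climb at an 18.2 kcal/mol barrier in electronic energy above the separated molecules at ωB97M-V/def2-TZVP//B3LYP-D3(BJ)/def2-SVP in the gas phase. As for the height, the blind forecast of 21.0 kcal/mol for the barrier in electronic energy above the separated molecules at ωB97M-V/def2-TZVP//B3LYP-D3(BJ)/def2-SVP in the gas phase came out 2.8 kcal/mol too high.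

What remains is where on the path the saddle point stands. For this we need bond orders, and the charges are IAO charges and the bond orders are of Wiberg's kind, in the IAO basis, at B3LYP-D3(BJ)/def2-SVP. By that measure, C9-C7 has made 27% of its change in bond order at the transition state, and C2-C1 has made 42% of its change in bond order. For the pair, the two forming bonds have made 34% of their change in bond order on average. Concerning the position, the blind forecast that the transition state would be central does not hold: the saddle point is early.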